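Start with what the drawing shows: `C[C:6]#[N+:2][CH2-:7].CC(C)(C)[C:8]#[C:5]C>>CC(C)(C)[C:8]1=[C:5](C)[CH2:7][N:2]=[C:6]1C`. In the partner on the left, C6 carries a methyl group and sits on a triple bond to N2, and N2 carries C7, a bare methylene end. N2 has a formal plus charge and C7 a formal minus charge. In the other partner, the alkyne, one end is C8, which carries a tert-butyl group, and the other end is C5, which carries a methyl group. Each end of the alkyne thus has one carbon substituent, and the two substituents differ. The reacting ends of the partner on the left, C6 and C7, are joined through N2, with a methyl group on C6 and two hydrogens on C7.

The step drawn here, read from left to right, is a 1,3-dipolar cycloaddition of a nitrile ylide to an alkyne.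

Reading the drawing from left to right, two bonds form: C6-C8 closes on the side of the tert-butyl group, and C7-C5 closes on the side of the alkyne's methyl group. The ring that results has five atoms: C8, C5, C7, N2 and C6. The tert-butyl group stays on C8, and a methyl group stays on each of C5 and C6. C8-C5 is a triple bond on the left and a double bond in the ring on the right. In the ring, N2 is doubly bonded to C6 and singly bonded to C7, and C7 stands between N2 and C5 with its two hydrogens.

Now to the path, from the two partners to the ring. Read every energy as electronic energy at B3LYP-D3(BJ)/def2-SVP in the gas phase unless the sentence names something else, and every barrier as measured from the complex of the two partners. By bond order is meant the Wiberg bond order in the IAO basis, by charge the IAO charge.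

Where on the path does the transition state lie? The transition state is reached at 27% of the stretch of the path in which the bonds change. Look at C6 and C8, then at C7 and C5: at 27% of the stretch of the path in which the bonds change the electronic energy at B3LYP-D3(BJ)/def2-SVP in the gas phase is 13.8 kcal/mol above the complex of the two partners, with C6-C8 at 2.55 Å (bond order 0.19), C7-C5 at 2.42 Å (0.21).

How high is the barrier? The calculation finds a barrier of 13.8 kcal/mol in electronic energy above the complex of the two partners at B3LYP-D3(BJ)/def2-SVP in the gas phase. Beside it stands a barrier of 14.6 kcal/mol in electronic energy above the complex of the two partners at ωB97M-V/def2-TZVP//B3LYP-D3(BJ)/def2-SVP in the gas phase.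

How far have the two forming bonds come at the transition state? The two forming bonds have made 20% of their change in bond order at the transition state, on average: by that measure (under 40% early, over 60% late) it is early; where it lies on the way, in per cent of the stretch, is another measure. The path has a single stage.

Now look at C6-C8 and C7-C5 once more: at 98% of the stretch of the path in which the bonds change the electronic energy at B3LYP-D3(BJ)/def2-SVP in the gas phase is 58.7 kcal/mol below the complex of the two partners, with C6-C8 at 1.70 Å (bond order 0.96), C7-C5 at 1.52 Å (1.00).

At 98% of that stretch the path is not yet at its end: the energy there lies 21.2 kcal/mol above the minimum at the product end of the path. The computed result for the whole step is a reaction energy in electronic energy between the minima at the two ends of the path at B3LYP-D3(BJ)/def2-SVP in the gas phase that comes to -79.9 kcal/mol.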